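What sits at the reacting atoms can be read off the reaction as drawn: `C[CH:4](C)[c:2]1[n:6][o:5][c:3](=O)[o:7]1>>C[CH:4](C)[N:6]=[C:2]=[O:7].O=[C:3]=[O:5]`. The step drawn here, read from left to right, is a loss of carbon dioxide from a dioxazolone to an isocyanate (the Lossen type).

The reactant `C[CH:4](C)[c:2]1[n:6][o:5][c:3](=O)[o:7]1` is a five-membered ring of C2, N6, O5, C3 and O7. C2 is the ring carbon that carries the substituent, an isopropyl group joined through its methine carbon, C4, which bears two methyl groups and one hydrogen. C2 is bonded to N6 by the ring's carbon-nitrogen double bond and to O7 by a single bond. N6 carries no substituent beyond the ring and is tied to O5 by a nitrogen-oxygen single bond. O5 and O7 both lead to C3, the carbonyl carbon of the ring, whose exocyclic oxygen keeps its double bond to C3 on both sides of the arrow.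

Three bonds break and one forms. In the ring, N6-O5 breaks and C3-O7 breaks, which cuts it into two fragments: one holding C2, N6 and O7, the other holding C3, O5 and the carbonyl oxygen. Outside the ring, C4-C2 breaks and C4-N6 forms, so the isopropyl group stands on nitrogen in the product, its two methyl groups and its hydrogen still on C4. In `C[CH:4](C)[N:6]=[C:2]=[O:7]`, C2 bears no carbon substituent: it is the middle atom of a cumulated nitrogen-carbon-oxygen chain, and C2-O7 rises to a double bond. In `O=[C:3]=[O:5]`, O5-C3 rises to a double bond, and C3 holds two oxygens, each by a double bond. The drawn structures hold no formal charge on any atom.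

Both barriers are electronic energies in the gas phase, counted from the reactant at its lowest located minimum, on geometries from B3LYP-D3(BJ)/def2-SVP. This step's barrier is 45.2 kcal/mol at M06-2X/def2-TZVP and 41.2 kcal/mol at ωB97M-V/def2-TZVP: it moves by -4.0 kcal/mol. In its class, 132 steps computed alike, the same change comes to -4.2 kcal/mol in the median and to between -4.8 kcal/mol and -3.6 kcal/mol in eight of ten: this step lies inside that span. Add the class's median to a barrier at M06-2X/def2-TZVP: in eight of ten or more of these steps the sum lay within 0.6 kcal/mol of the barrier at ωB97M-V/def2-TZVP; on a next step of the class allow for as much. For this step too the sum came within the allowance: 41.0 kcal/mol, 0.2 kcal/mol from its barrier at ωB97M-V/def2-TZVP.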